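`COC[C:1]1=[CH:3][C@H:9](c2ccccc2)[N:5]=[N:2][CH2:6]1`

C9-N5 and C6-N2 are the two bonds that have to break in `COC[C:1]1=[CH:3][C@H:9](c2ccccc2)[N:5]=[N:2][CH2:6]1>>COC[C:1](/[CH:3]=[CH:9]\c1ccccc1)=[CH2:6].[N:5]#[N:2]`, and no new bond between separate atoms has to form.

As drawn, from left to right, this step is a retro-Diels-Alder loss of dinitrogen from a 3,6-dihydropyridazine to a diene.

What else has to change in the drawing? The six-membered ring runs C1, C3, C9, N5, N2, C6, with the phenyl group on C9 and the methoxymethyl group on C1. Both bonds that break end on the two nitrogens, N5 and N2, which are doubly bonded to each other in the reactant. C3-C1 drops to a single bond. C9-C3 rises to a double bond, C1-C6 rises to a double bond, and N2-N5 rises to a triple bond. The nitrogen pair leaves as a molecule of its own, and the four remaining ring atoms stay behind as an open chain, C6, C1, C3, C9.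

Where do the energies of this change come from? The saddle point and the minima on both sides were optimised at B3LYP-D3(BJ)/def2-SVP, and the other two levels are single points on those geometries. The drawing leaves three matters open: what each change of level does to the barrier, how high the barrier stands at each level, and what the reaction energy comes to.

Energies need a common footing before the first of these. What follows is electronic energy at B3LYP-D3(BJ)/def2-SVP in the gas phase wherever nothing else is named, with each barrier counted from the reactant at its lowest located minimum.

What does going to B3LYP-D3(BJ)/def2-TZVP do to the barrier? In electronic energy in the gas phase, the change from B3LYP-D3(BJ)/def2-SVP to B3LYP-D3(BJ)/def2-TZVP//B3LYP-D3(BJ)/def2-SVP moves the barrier, counted from the reactant at its lowest located minimum, by 0.2 kcal/mol, which counts as about the same.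

And what does going to ωB97X-D/def2-TZVP do to it? In electronic energy in the gas phase, the change from B3LYP-D3(BJ)/def2-SVP to ωB97X-D/def2-TZVP//B3LYP-D3(BJ)/def2-SVP raises the barrier, counted from the reactant at its lowest located minimum, by 5.9 kcal/mol.

How high, then, is the barrier itself at each of the three levels? On the geometries optimised at B3LYP-D3(BJ)/def2-SVP, the saddle point's and those of the minima on both sides, the barrier in electronic energy above the reactant at its lowest located minimum in the gas phase comes to 8.9 kcal/mol at B3LYP-D3(BJ)/def2-SVP, 8.7 kcal/mol at B3LYP-D3(BJ)/def2-TZVP and 14.8 kcal/mol at ωB97X-D/def2-TZVP.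

What lies between the two sides once the ring has opened and the products stand apart? The calculation finds a -30.8 kcal/mol reaction energy in electronic energy between the separate, relaxed molecules of the two sides at B3LYP-D3(BJ)/def2-SVP in the gas phase. Next stands a -36.0 kcal/mol reaction energy in electronic energy between the separate, relaxed molecules of the two sides at B3LYP-D3(BJ)/def2-TZVP//B3LYP-D3(BJ)/def2-SVP in the gas phase. Then comes a -33.3 kcal/mol reaction energy in electronic energy between the separate, relaxed molecules of the two sides at ωB97X-D/def2-TZVP//B3LYP-D3(BJ)/def2-SVP in the gas phase.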